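What does the barrier of this step come to in two kinds of calculation, and what do I allow for on a next step of its class?

Take the groups on the reacting atoms as the starting point, and keep the drawing in view: `Cl[C:2]#[N+:9][O-:3].CO[C:4]1=[CH:7]CCCC1=O>>CO[C@@:4]12C(=O)CCC[C@@H:7]1[C:2](Cl)=[N:9][O:3]2`. The step drawn here, read from left to right, is a 1,3-dipolar cycloaddition of a nitrile oxide to an alkene.

The nitrile oxide `Cl[C:2]#[N+:9][O-:3]` is a chain of four heavy atoms: a chlorine on C2, a triple bond from C2 to N9, and O3 on N9. N9 carries a formal positive charge and O3 a formal negative one. Chlorine is the one substituent here.

The partner `CO[C:4]1=[CH:7]CCCC1=O` is a six-membered carbon ring with a double bond between C4 and C7. C4 carries a methoxy group, and its other ring neighbour is the ketone carbon, which places the ketone group directly next to the reacting pair. C7 carries one hydrogen, and its other ring neighbour is a methylene group, the start of three methylene groups that lead round to the ketone carbon.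

Two bonds form between the molecules: C2-C7 and O3-C4. C7-C4 drops to a single bond. C2-N9, drawn as a triple bond in the nitrile oxide, is drawn as a double bond in the product `CO[C@@:4]12C(=O)CCC[C@@H:7]1[C:2](Cl)=[N:9][O:3]2`, and the formal charges on N9 and O3 are gone. New in the product is a ring through C2, N9, O3, C4 and C7, fused to the carbon ring along C4-C7. C4 now has four single bonds and bears O3 beside its methoxy group; C7 keeps its hydrogen and bears C2; C2 keeps its chlorine.

Both barriers are electronic energies in the gas phase, counted from the complex of the two partners, on geometries from B3LYP-D3(BJ)/def2-SVP. The two molecules first bind to a complex that lies 6.3 kcal/mol below them at B3LYP-D3(BJ)/def2-SVP; from the separated molecules the saddle point stands at 0.7 kcal/mol: the barriers here count from the complex, where the climb starts. Keep basis-set superposition in mind: with a double-zeta basis, partners that sit close use each other's basis functions, so the complex and the saddle point both come out a few kcal/mol too low relative to the separated molecules. This step's barrier is 7.0 kcal/mol at B3LYP-D3(BJ)/def2-SVP and 7.7 kcal/mol at B3LYP-D3(BJ)/def2-TZVP: it moves by +0.7 kcal/mol. The 1,474 steps of its class computed alike show +0.7 kcal/mol in the median for that change, eight of ten between +0.1 kcal/mol and +1.2 kcal/mol: this step lies inside that span. For a next step of this class computed alike: add the class's median to the barrier at B3LYP-D3(BJ)/def2-SVP and allow for 0.6 kcal/mol: in eight of ten or more of these steps the sum lay that near the barrier at B3LYP-D3(BJ)/def2-TZVP. For this step the sum is 7.7 kcal/mol and the barrier at B3LYP-D3(BJ)/def2-TZVP 7.7 kcal/mol: 0.0 kcal/mol apart, within the allowance; taken as it is, the barrier at B3LYP-D3(BJ)/def2-SVP misses that at B3LYP-D3(BJ)/def2-TZVP by 0.7 kcal/mol; this step is one of the 1,474 steps counted.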